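`C=[CH2:9].[H]/N=[C:6](\N)[N:7](C)C`

C9 is one end of a carbon-carbon double bond and carries H9. C6 carries three nitrogens: an imine nitrogen, an amino nitrogen and N7, which bears two methyl groups. The reaction as drawn is `C=[CH2:9].[H]/N=[C:6](\N)[N:7](C)C>>C=[CH:9][N:7](C)C.[H]/N=[CH:6]\N`. Bonds C6-H9 and N7-C9 form, while C9-H9 and N7-C6 break. At the transition state the reacting atoms form a ring of four atoms.

The forecaster judged this a thermal exchange of single bonds that orbital topology should disfavor strongly. It reasoned that the vinylic carbon-hydrogen bond at C9 would be among the strongest single bonds to carbon. The forecaster reasoned that these two things would set the height of the barrier. It expected the two new bonds to repay the loss only roughly. The forecaster concluded that a near-thermoneutral exchange would have a central transition state. It expected C9-H9 to change before C6-H9. It reasoned that the light hydrogen would leave C9 while N7 engaged that carbon. It expected all four bond changes to pass through a single transition state in one continuous stage.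

Now for the path itself. Barriers are counted from the complex of the two partners; unless something else is named they are given in electronic energy, in the gas phase, at B3LYP-D3(BJ)/def2-SVP. By bond order is meant the Wiberg bond order in the IAO basis, by charge the IAO charge.

On the way up, the atoms to look at are N7 and C9. 25% into the stretch of the path in which the bonds change, the electronic energy at B3LYP-D3(BJ)/def2-SVP in the gas phase stands at 64.6 kcal/mol above the complex of the two partners; C6-H9 is 2.22 Å long (bond order 0.01), N7-C9 is 1.67 Å long (0.60), C9-H9 is 1.13 Å long (0.89), N7-C6 is 1.48 Å long (0.92).

Where does the transition state lie? The transition state lies at 45% of the stretch of the path in which the bonds change.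

How high is it? The calculation gives a barrier in electronic energy above the complex of the two partners at ωB97M-V/def2-TZVP//B3LYP-D3(BJ)/def2-SVP in the gas phase that comes to 89.1 kcal/mol. The path's own saddle point has a barrier in electronic energy above the complex of the two partners at B3LYP-D3(BJ)/def2-SVP in the gas phase that comes to 85.4 kcal/mol. The blind forecast of 68.0 kcal/mol for the barrier in electronic energy above the complex of the two partners at B3LYP-D3(BJ)/def2-SVP in the gas phase lies 17.4 kcal/mol under the calculated value.

As for its place between the two ends of the path, the blind forecast that the transition state would be central holds: judged by how far the bond changes have come at the transition state, 46% on average (under 40% early, over 60% late), the transition state is central; the per cent of the stretch says where it lies on the way, which is another measure.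

Do the bonds change together or one after the other? Along the path N7-C9 changes before N7-C6, and along the path N7-C6 lags behind C9-H9.

Concerning H9 on its way from C9 to C6, the blind forecast that C9-H9 would change before C6-H9 along the path stays open: the calculation does not settle it.

The forecast that the path would run in one stage holds: the path runs in one stage.

The bonds to look at next are C6-H9 and N7-C6. 99% into the stretch of the path in which the bonds change, the electronic energy at B3LYP-D3(BJ)/def2-SVP in the gas phase stands at 21.6 kcal/mol above the complex of the two partners; C6-H9 is 1.10 Å long (bond order 0.91), N7-C9 is 1.39 Å long (1.09), C9-H9 is 2.45 Å long (0.00), N7-C6 is 2.20 Å long (0.12).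

The point at 99% of that stretch is not the path's end: its energy stands 20.5 kcal/mol above the minimum at the product end of the path. The step comes out with a 1.1 kcal/mol reaction energy in electronic energy between the minima at the two ends of the path at B3LYP-D3(BJ)/def2-SVP in the gas phase.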